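Take this step, drawn with its labels: `O=[N+]([O-])c1ccc([C:4](=[O:5])/[CH:1]=[C:2](/C(F)(F)F)[O:6][SiH3:3])cc1>>O=[N+]([O-])c1ccc(/[C:4]([O:5][SiH3:3])=[CH:1]/[C:2](C(F)(F)F)=[O:6])cc1`. As drawn, from left to right, this step is a 1,5-shift of a silyl group between the two oxygens of a silyl enol ether of a 1,3-dicarbonyl compound.

O5-Si3 forms and O6-Si3 breaks: that is the one bond made and the one bond lost, and Si3 is the atom that passes from one oxygen to the other. What else has to change? Four bonds of the chain that runs O5, C4, C1, C2, O6. C4-C1 rises to a double bond and O5-C4 drops to a single bond. C2-O6 rises to a double bond and C1-C2 drops to a single bond.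

Now, what sits where in the reactant? C4 is a ketone carbon: it is double-bonded to O5, joined to C1, and carries an aromatic ring with a nitro group para to C4. C1 is the middle carbon of the chain, bears one hydrogen, and is double-bonded to C2. And C2? It carries a trifluoromethyl group and O6, and O6 is the oxygen bonded to the silyl group, whose silicon Si3 bears three hydrogens. You can see that the two oxygens are different as drawn: O5 is on the carbon with the aromatic ring, O6 on the carbon with the trifluoromethyl group. The hydrogen on C1 stays where it is, and the nitro group, the aromatic ring and the trifluoromethyl group take no part in the bond changes.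

And the product? Its new bonds put the silyl group on O5, at the carbon with the aromatic ring, and make C2, with its trifluoromethyl group, the ketone carbon.

Counted from the reactant at its lowest located minimum: electronic energies, gas phase, geometries from B3LYP-D3(BJ)/def2-SVP throughout. Between M06-2X/def2-TZVP and ωB97M-V/def2-TZVP this step's barrier moves by -1.1 kcal/mol: from 8.3 kcal/mol to 7.2 kcal/mol. Of its class 100 steps are computed alike: for them that move has a median of -1.3 kcal/mol, and eight of ten lie between -1.8 kcal/mol and -0.6 kcal/mol: this step lies inside that span. A next step of this class computed alike: its barrier at M06-2X/def2-TZVP plus the class's median, give or take 0.7 kcal/mol, is what to expect at ωB97M-V/def2-TZVP: it held in eight of ten or more of these steps. For this step the sum is 7.0 kcal/mol and the barrier at ωB97M-V/def2-TZVP 7.2 kcal/mol: 0.2 kcal/mol apart, within the allowance; without the median added the miss is 1.1 kcal/mol; this step is one of the 100 steps counted.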